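`CC[CH:4]=[N+:2]=[N-:1].C[C:9](C)=[CH2:3]`

Start with what stands on the reacting atoms. Every member carries a diazo group on C4, and the partner is `[CH2:3]=[C:9](C)C` throughout, with a methylene end at C3 and two methyl groups on C9. What sits on C4 beside its one hydrogen is the only thing that varies. The ethyl member is `CC[CH:4]=[N+:2]=[N-:1]`, the acetyl member `CC(=O)C=[N+]=[N-]`, the methoxycarbonyl member `COC(=O)C=[N+]=[N-]` and the methyl member `CC=[N+]=[N-]`.

These fall into two pairs as drawn. In the acetyl and methoxycarbonyl members, C4 is bonded directly to a carbonyl carbon, and that carbon bears a methyl group in the one case and a methoxy group in the other. In the ethyl and methyl members, C4 is bonded to a saturated carbon. The ethyl group is a two-carbon chain and the methyl group a single carbon.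

What bonds change? The events are the same in all four, and the ethyl member can stand for them: `CC[CH:4]=[N+:2]=[N-:1].C[C:9](C)=[CH2:3]>>CC[C@H:4]1[N:2]=[N:1][CH2:3][C:9]1(C)C`. Two bonds form, C4-C9 and N1-C3, and the reacting atoms make a ring of five atoms at the transition state. C4-N2 drops to a single bond, and C9-C3 drops to a single bond. Each product is a ring of five atoms, with C4, N2, N1, C3 and C9 in sequence. The group that varies stays on C4, next to the carbon with the two methyl groups.

Which member should have the lowest barrier? The forecaster reasoned that the alkene would act as the nucleophile and the diazo compound as the electron-poor partner. Whatever pulled density out of the diazo unit should lower the barrier. The acetyl and methoxycarbonyl groups should both do this through conjugation of the carbonyl with C4. The forecaster judged that the ketone would be the stronger acceptor, because the ester oxygen would feed density back into its carbonyl. The forecaster expected that the acetyl member would have the lowest barrier and that the methoxycarbonyl member would come close behind. It reasoned that the two alkyl groups would push density into the dipole, and that their barriers should be higher. The forecaster thought that the ethyl group would place an extra carbon near the forming bond at C4, and that the methyl member should therefore come before the ethyl member.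

How high are the barriers? Unless something else is named, an energy here is an electronic energy at ωB97M-V/def2-TZVP on geometries from B3LYP-D3(BJ)/def2-SVP in the gas phase, and a barrier is counted from the separated molecules. The blind forecast that the barriers would rise in the order the acetyl member, the methoxycarbonyl member, the methyl member and the ethyl member does not hold: in rising order of the barrier in electronic energy above the separated molecules at ωB97M-V/def2-TZVP//B3LYP-D3(BJ)/def2-SVP in the gas phase: the ethyl member, 18.3 kcal/mol, and the methyl member, 18.6 kcal/mol, about the same; the methoxycarbonyl member, 22.1 kcal/mol, and the acetyl member, 22.2 kcal/mol, about the same. Across the four members the calculation finds a range of 3.9 kcal/mol between the lowest and the highest value of the barrier in electronic energy above the separated molecules at ωB97M-V/def2-TZVP//B3LYP-D3(BJ)/def2-SVP in the gas phase in the series.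

What else changes from member to member? Take first the energy of the whole reaction, from the separate molecules to the ring. In rising order of the reaction energy in electronic energy between the separate, relaxed molecules of the two sides at ωB97M-V/def2-TZVP//B3LYP-D3(BJ)/def2-SVP in the gas phase: the ethyl member, -39.0 kcal/mol, and the methyl member, -38.9 kcal/mol, about the same; the methoxycarbonyl member, -30.4 kcal/mol, and the acetyl member, -30.1 kcal/mol, about the same. Does the reaction energy go along with the barrier here?

Among the four members, in every pair that differs in both, the lower barrier in electronic energy above the separated molecules at ωB97M-V/def2-TZVP//B3LYP-D3(BJ)/def2-SVP in the gas phase goes with the lower reaction energy between the separate, relaxed molecules of the two sides.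

The next place to look is the transition state itself. How far apart do N1 and C3 stand there? In rising order of the length of N1-C3 at the transition state: the acetyl member, 2.12 Å, and the methoxycarbonyl member, 2.13 Å, about the same; the ethyl member, 2.24 Å, and the methyl member, 2.24 Å, about the same. Does the N1-C3 distance go along with the barrier?

Among the four members, in every pair that differs in both, the lower barrier in electronic energy above the separated molecules at ωB97M-V/def2-TZVP//B3LYP-D3(BJ)/def2-SVP in the gas phase goes with the longer N1-C3 distance at the transition state.

Bond orders give a second view of the same structures. By bond order is meant the Wiberg bond order in the IAO basis, at B3LYP-D3(BJ)/def2-SVP. Where on the path do the four transition states stand? In the calculation, the transition state is early in all four members. For the bond to nitrogen, in rising order of the share of its change in bond order that N1-C3 has made at the transition state: the ethyl member, 33%, and the methyl member, 33%, about the same; the methoxycarbonyl member, 39%, and the acetyl member, 40%, about the same.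

Then the bond between the two carbons. C4-C9 stands at 35% of its change in bond order at the transition state of the ethyl member, and C4-C9 stands at 35% of its change in bond order at the transition state of the acetyl member. For the remaining two members, C4-C9 stands at 36% of its change in bond order at the transition state of the methoxycarbonyl member, and C4-C9 stands at 35% of its change in bond order at the transition state of the methyl member.

How evenly do the two new bonds grow within each member? Each member has an average over its pair. On average the two forming bonds stand at 34% of their change in bond order at the transition state of the ethyl member, and on average the two forming bonds stand at 34% of their change in bond order at the transition state of the methyl member. On average the two forming bonds stand at 37% of their change in bond order at the transition state of the acetyl member, and on average the two forming bonds stand at 37% of their change in bond order at the transition state of the methoxycarbonyl member.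

A further number per member measures that evenness directly. The alkyl pair comes with a synchronicity of 0.96 at the transition state of the ethyl member and a synchronicity of 0.97 at the transition state of the methyl member. The carbonyl pair comes with a synchronicity of 0.94 at the transition state of the acetyl member and a synchronicity of 0.96 at the transition state of the methoxycarbonyl member. Bond by bond, C4-C9 and N1-C3 are about equally far along at the transition state of the ethyl member, and at the transition state of the methyl member, C4-C9 and N1-C3 are about equally far along. The carbonyl pair reads alike: at the transition state of the acetyl member, N1-C3 and C4-C9 are about equally far along, and N1-C3 and C4-C9 are about equally far along at the transition state of the methoxycarbonyl member.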